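I read the step first: `CC[C:6]1=[CH:7][CH:2]=[CH:5]C1.CC(=O)[C:3]#[CH:8]>>CC[C@:6]12C[C@H:5]([CH:2]=[CH:7]1)[C:3](C(C)=O)=[CH:8]2`. Now the groups. C6 carries the ethyl group. C3 carries the acetyl group. C8 carries a hydrogen and no group. C5 carries a hydrogen and is bonded to the ring methylene, and that same methylene is bonded to C6. That closes a five-membered ring. C7 and C2 lie between the two reacting ends of that ring.

Two bonds form: C6-C8 and C5-C3. The ethyl-bearing carbon meets the bare alkyne end, and the acetyl-bearing carbon meets the other end of the diene. C7-C2 rises to a double bond. C6-C7 drops to a single bond. C2-C5 drops to a single bond. The triple bond C8-C3 ends up double. In the product, the ring methylene bridges C5 and C6. At the transition state, the reacting atoms form a ring of six atoms.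

The step drawn here, read from left to right, is a Diels-Alder reaction with an alkyne as the dienophile.

Turning an acyl group about its bond to the alkyne carbon can give more than one saddle point, and only one of them is given here, so its barrier is not shown to be the lowest; in a check of twelve reactions of ester and ketone alkynes (b3lyp-d3bj with def2-svp, three starts each, one group turned) two or three were found, the next about as high as the lowest on ten.

What should the barrier look like from the structures alone? The forecaster reasoned that the acetyl group would lower the acceptor orbital of the alkyne. It thought that a diene locked by its ring and carrying an alkyl donor should be reactive. The forecaster argued that the ethyl group on C6 would add some cost at a forming bond. It reasoned that alkyl donation from C6 would partly make up for that cost. The forecaster inferred a figure for the barrier from these points.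

What should the reaction energy look like? The forecaster reasoned that two new sigma bonds replacing two pi bonds would make the step strongly downhill. It assumed that the diene would give up little conjugation. The forecaster judged that a bicyclic diene would release less than a saturated bicycle would. It expected the acetyl group to stay conjugated with the new alkene. The forecaster concluded with a figure for the reaction energy too.

Now I turn to the energies. Unless something else is named, barriers are counted from the separated molecules and given in electronic energy, in the gas phase, at ωB97M-V/def2-TZVP//B3LYP-D3(BJ)/def2-SVP.

The calculation gives a barrier that comes to 14.9 kcal/mol above the separated molecules, in electronic energy at ωB97M-V/def2-TZVP//B3LYP-D3(BJ)/def2-SVP in the gas phase.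

The blind forecast of 17.0 kcal/mol for the barrier in electronic energy above the separated molecules at ωB97M-V/def2-TZVP//B3LYP-D3(BJ)/def2-SVP in the gas phase lies 2.1 kcal/mol over the calculated value.

I take the other kinds of energy one at a time. With zero-point energy included, I have a barrier that comes to 16.2 kcal/mol above the separated molecules, in electronic energy with zero-point energy at ωB97M-V/def2-TZVP//B3LYP-D3(BJ)/def2-SVP in the gas phase. Enthalpy is my next stop, with a barrier that comes to 15.7 kcal/mol above the separated molecules, in enthalpy at ωB97M-V/def2-TZVP//B3LYP-D3(BJ)/def2-SVP in the gas phase.

The free energy of activation is the gap in free energy between the saddle point and the separated molecules, the quantity on which a rate depends.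

My first free-energy figure is a barrier that comes to 28.8 kcal/mol above the separated molecules, in free energy (harmonic, 1 atm) at ωB97M-V/def2-TZVP//B3LYP-D3(BJ)/def2-SVP in the gas phase. The treatment of low modes comes next, and here I find a barrier that comes to 29.6 kcal/mol above the separated molecules, in free energy (low modes after Grimme, 1 atm) at ωB97M-V/def2-TZVP//B3LYP-D3(BJ)/def2-SVP in the gas phase. The standard state is the remaining switch. The harmonic treatment then yields a barrier that comes to 26.9 kcal/mol above the separated molecules, in free energy (harmonic, 1 M) at ωB97M-V/def2-TZVP//B3LYP-D3(BJ)/def2-SVP in the gas phase. The low-mode treatment on that standard state yields a barrier that comes to 27.7 kcal/mol above the separated molecules, in free energy (low modes after Grimme, 1 M) at ωB97M-V/def2-TZVP//B3LYP-D3(BJ)/def2-SVP in the gas phase.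

Now I look at where the step leads. This step shows a reaction energy of -34.3 kcal/mol between the minima at the two ends of the path, in electronic energy at B3LYP-D3(BJ)/def2-SVP in the gas phase. It also shows a reaction energy of -36.1 kcal/mol between the minima at the two ends of the path, in electronic energy at ωB97M-V/def2-TZVP//B3LYP-D3(BJ)/def2-SVP in the gas phase. The last comparison brings a reaction energy of -40.7 kcal/mol between the separate, relaxed molecules of the two sides, in electronic energy at ωB97M-V/def2-TZVP//B3LYP-D3(BJ)/def2-SVP in the gas phase.

The blind forecast of -36.0 kcal/mol for the reaction energy in electronic energy between the separate, relaxed molecules of the two sides at ωB97M-V/def2-TZVP//B3LYP-D3(BJ)/def2-SVP in the gas phase lies 4.7 kcal/mol over the calculated value.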